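Start with the bonds that have to be made and broken, and take the labels from the reaction as drawn: `C[Si](C)(C)C[C@@H:7]1[CH:2]=[CH:4][CH2:6]1>>C[Si](C)(C)C/[CH:7]=[CH:2]\[CH:4]=[CH2:6]`. Which bond has to break? C7-C6 breaks. Which bonds have to be made? Here you join no new pair of atoms, so look at the bonds that change their order. C7-C2 rises to a double bond, C4-C6 rises to a double bond, and C2-C4 drops to a single bond.

Now look at the reactant on its own. You have a four-membered ring of C7, C2, C4 and C6, with one double bond, between C2 and C4. C6 is a ring methylene. C7 carries one hydrogen and the substituent, a methylene group leading to a silicon atom that bears three methyl groups, and it is a stereocentre as drawn.

Where does the ring open? C7-C6 lies across the ring from C2-C4, and it is the one ring bond with neither end on the double bond. Break it and the ring is gone: you are left with an open chain running C7, C2, C4, C6. Count the bonds along that chain. The ring as drawn has three single bonds and one double bond; the chain has two double bonds with a single bond between them. The product is a diene with C6 as its methylene end. C7 is a stereocentre no longer, and the product is drawn with the silicon-bearing methylene and C4 cis across the double bond to C2.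

What happens at silicon? Nothing changes there: the bonds at silicon and the methylene linking it to C7 are drawn the same on both sides. What about hydrogen? C7, C2 and C4 each carry one hydrogen on both sides, and C6 carries two.

No structure was relaxed in a solvent: each number there rests on single points at the gas-phase geometries and is set against the gas phase; energies are electronic, at B3LYP-D3(BJ)/def2-SVP, the barrier counted from the minimum at the reactant end of the path; 0.5 kcal/mol or less counts as about the same. The calculation finds a barrier of 38.5 kcal/mol in the gas phase. For acetonitrile, the conductor-like model lowers the barrier by 0.1 kcal/mol; SMD raises it by 0.2 kcal/mol: both count as about the same as in the gas phase. For toluene, the conductor-like model leaves the barrier unchanged to the tenth of a kcal/mol; SMD raises it by 0.3 kcal/mol: both count as about the same as in the gas phase. In the conductor-like model the barrier comes out about the same in acetonitrile and in toluene: 0.1 kcal/mol apart. By charge is meant the IAO charge. The labelled atoms are C7, C2, C4 and C6, the carbons of the ring as drawn, and the bonds that change at them are C7-C6, C7-C2, C2-C4 and C4-C6. Signs aside, the labelled atoms bear about as much charge at the transition state as at the reactant end of the path. Of every 100 steps computed alike whose labelled atoms bear about as much charge, signs aside, at the transition state, acetonitrile in the conductor-like model lowers the barrier in 51, leaves it about the same in 33 and raises it in 16: this step is one of the 33 with about the same barrier; in SMD acetonitrile leaves this step's barrier about the same.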